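In the labelled reaction `[CH:1]#[N+:5][CH2-:6].N#Cc1cccc([C:4]#[CH:2])c1>>N#Cc1cccc([C:4]2=[CH:2][CH:1]=[N:5][CH2:6]2)c1`, C4 of the alkyne carries a benzene ring with a cyano group in the meta position, whereas C2 carries a single hydrogen. In the other partner the chain C1, N5, C6 holds the reacting atoms: C1 bears one hydrogen and is triply bonded to N5, N5 has a formal positive charge, and C6 bears two hydrogens and a formal negative charge. As drawn, two bonds form: C1-C2, which joins the two carbons with one hydrogen each, and C6-C4, which joins the methylene end to the ring-bearing carbon of the alkyne. The drawn product `N#Cc1cccc([C:4]2=[CH:2][CH:1]=[N:5][CH2:6]2)c1` holds a new five-membered ring with one nitrogen in it. Its atoms run C4, C2, C1, N5, C6 and back to C4. C2-C4, triple in the alkyne, is double there, C1-N5 has likewise gone from triple to double, and the formal charges on N5 and C6 are gone. The benzene ring and its cyano group stand outside the bonds that change as drawn, and no hydrogen moves. The step drawn here, read from left to right, is a 1,3-dipolar cycloaddition of a nitrile ylide to an alkyne. The path has a single stage.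

Three things remain open once the structures are read, and the path itself answers them. What follows is electronic energy at B3LYP-D3(BJ)/def2-SVP in the gas phase wherever nothing else is named, with each barrier counted from the complex of the two partners. Likewise, by bond order is meant the Wiberg bond order in the IAO basis, by charge the IAO charge. Along the path the atoms to look at are C1 and C2 on one side, and C6 and C4 on the other. 2% into the stretch of the path in which the bonds change, the electronic energy at B3LYP-D3(BJ)/def2-SVP in the gas phase stands at 6.1 kcal/mol above the complex of the two partners; C1-C2 is 2.61 Å long (bond order 0.09), C6-C4 is 2.82 Å long (0.05). Where does the transition state lie? The transition state lies at 24% of the stretch of the path in which the bonds change. How high does the transition state stand? The calculation assigns it a barrier of 9.5 kcal/mol in electronic energy above the complex of the two partners at B3LYP-D3(BJ)/def2-SVP in the gas phase. Beside that stands a barrier of 11.8 kcal/mol in electronic energy above the complex of the two partners at ωB97M-V/def2-TZVP//B3LYP-D3(BJ)/def2-SVP in the gas phase. How far have the two forming bonds come at the transition state? The two forming bonds have made 19% of their change in bond order at the transition state, on average: by that measure (under 40% early, over 60% late) it is early; where it lies on the way, in per cent of the stretch, is another measure.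

The bonds to read again are C1-C2 and C6-C4. 100% into the stretch of the path in which the bonds change, the electronic energy at B3LYP-D3(BJ)/def2-SVP in the gas phase stands at 74.9 kcal/mol below the complex of the two partners; C1-C2 is 1.50 Å long (bond order 1.09), C6-C4 is 1.63 Å long (0.95). At 100% of that stretch the path is not yet at its end: the energy there lies 13.9 kcal/mol above the minimum at the product end of the path. The step as drawn has a reaction energy of -88.8 kcal/mol in electronic energy between the minima at the two ends of the path at B3LYP-D3(BJ)/def2-SVP in the gas phase.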